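For the step `C1CC1/[CH:7]=[CH:4]/[CH:3]=[CH2:8].COC(=O)C[CH:1]=[O:5]>>COC(=O)C[C@@H:1]1[C@@H:7](C2CC2)[CH:4]=[CH:3][CH2:8][O:5]1`, what barrier and what reaction energy does each level of theory give on one set of optimised geometries?

Two bonds have to be made: C7-C1 joins the alkene carbon that carries the cyclopropane ring to the aldehyde carbon, and C8-O5 joins the methylene end of the diene to the aldehyde oxygen. In the same step, C7-C4 drops to a single bond, C3-C8 drops to a single bond, C1-O5 drops to a single bond, and C4-C3 rises to a double bond. C1, C7, C4, C3, C8 and O5 then stand in a six-membered ring, with the ester side chain on C1 and the cyclopropane ring on C7. The step drawn here, read from left to right, is a hetero-Diels-Alder reaction of a diene with a heterodienophile.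

The saddle point and the minima on both sides were optimised at B3LYP-D3(BJ)/def2-SVP in gas phase, and every other level here is a single point on those geometries. At the saddle point the reacting atoms form a ring of six atoms, and the shape is exo.

How high is the barrier at the level of the geometries, and how far from that value do the numbers at the other levels stand? Unless the sentence names something else, read every energy as electronic energy at B3LYP-D3(BJ)/def2-SVP in the gas phase and every barrier as measured from the separated molecules. The calculation gives the step a barrier that comes to 18.5 kcal/mol above the separated molecules, in electronic energy at B3LYP-D3(BJ)/def2-SVP in the gas phase. For the overall change, the step has a reaction energy that comes to -27.1 kcal/mol between the separate, relaxed molecules of the two sides, in electronic energy at B3LYP-D3(BJ)/def2-SVP in the gas phase.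

What do the single points give when the basis set alone is exchanged? With one such basis set, the step has a barrier that comes to 18.1 kcal/mol above the separated molecules, in electronic energy at B3LYP-D3(BJ)/6-31G(d)//B3LYP-D3(BJ)/def2-SVP in the gas phase. The two sides of the reaction are then separated by a reaction energy that comes to -26.7 kcal/mol between the separate, relaxed molecules of the two sides, in electronic energy at B3LYP-D3(BJ)/6-31G(d)//B3LYP-D3(BJ)/def2-SVP in the gas phase. Going from B3LYP-D3(BJ)/def2-SVP to B3LYP-D3(BJ)/6-31G(d)//B3LYP-D3(BJ)/def2-SVP, in electronic energy in the gas phase, moves the barrier, counted from the separated molecules, by 0.4 kcal/mol: the two values count as about the same.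

And with the other basis set? There the saddle point lies at a barrier that comes to 24.2 kcal/mol above the separated molecules, in electronic energy at B3LYP-D3(BJ)/def2-TZVP//B3LYP-D3(BJ)/def2-SVP in the gas phase. For the overall change, the computed value is a reaction energy that comes to -18.7 kcal/mol between the separate, relaxed molecules of the two sides, in electronic energy at B3LYP-D3(BJ)/def2-TZVP//B3LYP-D3(BJ)/def2-SVP in the gas phase. Going from B3LYP-D3(BJ)/def2-SVP to B3LYP-D3(BJ)/def2-TZVP//B3LYP-D3(BJ)/def2-SVP, in electronic energy in the gas phase, raises the barrier, counted from the separated molecules, by 5.7 kcal/mol.

What remains is the level at which functional and basis set are both exchanged. Its single points give the step a barrier that comes to 27.2 kcal/mol above the separated molecules, in electronic energy at ωB97X-D/def2-TZVP//B3LYP-D3(BJ)/def2-SVP in the gas phase. Beside that barrier stands a reaction energy that comes to -25.6 kcal/mol between the separate, relaxed molecules of the two sides, in electronic energy at ωB97X-D/def2-TZVP//B3LYP-D3(BJ)/def2-SVP in the gas phase. Going from B3LYP-D3(BJ)/def2-SVP to ωB97X-D/def2-TZVP//B3LYP-D3(BJ)/def2-SVP, in electronic energy in the gas phase, raises the barrier, counted from the separated molecules, by 8.7 kcal/mol.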